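Notes for later: one azide, one alkene, two ways to close the ring.

Start with the drawing. The azide is `Fc1ccc([N:3]=[N+:1]=[N-:4])cc1`. N3 carries the fluorophenyl ring, N1 is the middle nitrogen with nothing else on it, and N4 is the bare terminal nitrogen. The alkene is `C/[CH:7]=[CH:2]\[N+](=O)[O-]`. C2 carries the nitro group and one hydrogen, C7 carries the methyl group and one hydrogen, and the double bond joins them. So the two ends of the alkene differ, and the two ends of the azide differ as well: one nitrogen has the aryl ring on it, the other has nothing. Either end of the azide can meet either end of the alkene, so two pairings exist, and each closes a ring of five atoms, three nitrogens and two carbons.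

One pairing is drawn here: `Fc1ccc([N:3]=[N+:1]=[N-:4])cc1.C/[CH:7]=[CH:2]\[N+](=O)[O-]>>C[C@@H:7]1[N:4]=[N:1][N:3](c2ccc(F)cc2)[C@@H:2]1[N+](=O)[O-]`. N3-C2 forms and N4-C7 forms. The nitro-bearing carbon ends up on the substituted nitrogen and the methyl-bearing carbon on the terminal one, giving `C[C@@H]1N=NN(c2ccc(F)cc2)[C@@H]1[N+](=O)[O-]`. Call this the substituted-nitrogen path. The other pairing swaps the ends: `Fc1ccc([N:3]=[N+:1]=[N-:4])cc1.C/[CH:7]=[CH:2]\[N+](=O)[O-]>>C[C@H:7]1[N:3](c2ccc(F)cc2)[N:1]=[N:4][C@H:2]1[N+](=O)[O-]`. Now N3-C7 forms and N4-C2 forms, the nitro-bearing carbon sits on the terminal nitrogen, and the product is `C[C@@H:7]1[C@H:2]([N+](=O)[O-])[N:4]=[N:1][N:3]1c1ccc(F)cc1`. Call this the terminal-nitrogen path. On both, C2-C7 and N1-N3 each drop to a single bond.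

Bookkeeping before I follow the bonds: bond orders are Wiberg bond orders in the IAO basis, at B3LYP-D3(BJ)/def2-SVP. Questions to carry along. How far has each new bond come at each transition state? Inside one path, do the two new bonds keep pace, or does one run ahead? How high is each barrier? Can the gap between the two barriers separate the paths at all?

Take the substituted-nitrogen path. At its transition state the reacting atoms form a ring of five atoms. N3 and C2 are one forming pair, N4 and C7 the other. For the pair at the aryl-bearing nitrogen, N3-C2 has covered 30% of the way to its product bond order at the transition state of the nitro-bearing carbon at substituted nitrogen path. For the other forming pair, N4-C7 has covered 46% of the way to its product bond order. Put as one figure, on average the two forming bonds stand at 38% of their change in bond order.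

Same walk along the terminal-nitrogen path, where the pairs are swapped. For the aryl-bearing nitrogen and the methyl-bearing carbon, N3-C7 has covered 38% of the way to its product bond order at the transition state of the nitro-bearing carbon at terminal nitrogen path. For the terminal nitrogen and the nitro-bearing carbon, N4-C2 has covered 35% of the way to its product bond order. As a single figure for this path, on average the two forming bonds stand at 36% of their change in bond order.

Now the heights. Both paths leave from the same two molecules. For the energies, the setting, unless another is named: electronic energy, ωB97M-V/def2-TZVP//B3LYP-D3(BJ)/def2-SVP, the gas phase, with a barrier measured from the separated molecules. Each path has its barrier from that common start: the barrier in electronic energy above the separated molecules at ωB97M-V/def2-TZVP//B3LYP-D3(BJ)/def2-SVP in the gas phase on the nitro-bearing carbon at terminal nitrogen path, 17.1 kcal/mol, and that on the nitro-bearing carbon at substituted nitrogen path, 18.1 kcal/mol, are about the same. That leaves the gap. The barrier in electronic energy above the separated molecules at ωB97M-V/def2-TZVP//B3LYP-D3(BJ)/def2-SVP in the gas phase of the nitro-bearing carbon at substituted nitrogen path and that of the nitro-bearing carbon at terminal nitrogen path lie 1.0 kcal/mol apart, which counts as about the same. The verdict in the calculation: the nitro-bearing carbon at terminal nitrogen path and the nitro-bearing carbon at substituted nitrogen path lie too close to name a winner.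

Next, the transition states side by side. How far has the bond making gone on each path, taken over both new bonds? The mean share of their change in bond order that the two forming bonds have made at the transition state of the nitro-bearing carbon at terminal nitrogen path, 36%, and that at the transition state of the nitro-bearing carbon at substituted nitrogen path, 38%, are about the same. Where do they stand along the path? In the calculation, the transition state is early in both paths. How balanced are the two new bonds within each structure? The synchronicity at the transition state of the nitro-bearing carbon at terminal nitrogen path, 0.96, is larger than that at the transition state of the nitro-bearing carbon at substituted nitrogen path, 0.79. Bond by bond, at the transition state of the nitro-bearing carbon at terminal nitrogen path, N3-C7 and N4-C2 are about equally far along. Turning to the substituted-nitrogen path, at the transition state of the nitro-bearing carbon at substituted nitrogen path, N3-C2 is less advanced than N4-C7.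

Then the two ring products themselves: the reaction energy in electronic energy between the separate, relaxed molecules of the two sides at ωB97M-V/def2-TZVP//B3LYP-D3(BJ)/def2-SVP in the gas phase on the nitro-bearing carbon at terminal nitrogen path, -28.4 kcal/mol, is higher than that on the nitro-bearing carbon at substituted nitrogen path, -33.6 kcal/mol. One more pair of barriers belongs in these notes beside the earlier pair: the barrier in electronic energy above the separated molecules at B3LYP-D3(BJ)/def2-SVP in the gas phase on the nitro-bearing carbon at terminal nitrogen path, 12.0 kcal/mol, and that on the nitro-bearing carbon at substituted nitrogen path, 11.7 kcal/mol, are about the same.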